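What can be read off the drawing alone? The ketone `C=[CH:5][CH:9](C)[C:7](C)=[O:1]` has a carbonyl carbon C7 that bears a methyl group and the oxygen O1. Next to it sits C9, a saturated carbon with a methyl group of its own, one hydrogen and the vinyl carbon C5. The partner is water, `[OH2:3]`, with O3 and H3. The product is the diol `C=[CH:5][C:7](C)([OH:1])[CH:9](C)[OH:3]`, in which C5 sits on C7. With the labels in place the step is `C=[CH:5][CH:9](C)[C:7](C)=[O:1].[OH2:3]>>C=[CH:5][C:7](C)([OH:1])[CH:9](C)[OH:3]`. Three bonds form and two break. C7-C5 forms and C9-C5 breaks, which moves the vinyl group from one carbon to its neighbour. C9-O3 forms, O3-H3 breaks and O1-H3 forms, which hands the water oxygen to C9 and its hydrogen to the carbonyl oxygen. C7-O1 drops to a single bond. The reacting atoms form a ring of six atoms at the transition state.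

What would one make of this without a calculation? The forecaster reasoned that neutral water is a weak nucleophile and a weak acid, and it reasoned that nothing else is at hand to relay the proton. It thought that this, an uncharged carbon-carbon scission and a tight cyclic arrangement should make the barrier very high. On the sequence, the forecaster argued that the migration needs C7 to be activated and C9 to take on positive character, and it thought that both would come only once water has engaged. O3-H3 was therefore expected to change before C9-C5. The path should then run in two stages, water first and migration second, through one transition state expected roughly midway.

Before any number can be weighed, its meaning has to be fixed: bond orders are Wiberg bond orders in the IAO basis and charges are IAO charges. For the energies, barriers are counted from the complex of the two partners; unless something else is named they are given in electronic energy, in the gas phase, at B3LYP-D3(BJ)/def2-SVP.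

Where do the five bonds stand on the reactant side of the climb? The thing to look at is the vinyl carbon between its two carbon neighbours, set against the hydrogen of water: at 23% of the stretch of the path in which the bonds change the electronic energy at B3LYP-D3(BJ)/def2-SVP in the gas phase is 50.0 kcal/mol above the complex of the two partners, with C7-C5 at 1.88 Å (bond order 0.30), C9-O3 at 2.67 Å (0.01), O1-H3 at 1.77 Å (0.08), C9-C5 at 1.84 Å (0.69), O3-H3 at 0.98 Å (0.79).

How high is the top? The path shows a barrier in electronic energy above the complex of the two partners at B3LYP-D3(BJ)/def2-SVP in the gas phase that comes to 68.9 kcal/mol. A second functional on the same geometry yields a barrier in electronic energy above the complex of the two partners at ωB97M-V/def2-TZVP//B3LYP-D3(BJ)/def2-SVP in the gas phase that comes to 71.9 kcal/mol. Against this height, the blind forecast of 62.0 kcal/mol for the barrier in electronic energy above the complex of the two partners at B3LYP-D3(BJ)/def2-SVP in the gas phase lies 6.9 kcal/mol under the calculated value.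

Where along the bond changes is that top? The transition state lies at 51% of the stretch of the path in which the bonds change. The blind forecast that the transition state would be central holds: judged by how far the bond changes have come, the transition state is central.

Which bonds have moved there? For the carbon pair, at the transition state, C7-C5 and C9-C5 are about equally far along, and for the scission against the water hydrogen, at the transition state, O3-H3 is less advanced than C9-C5. On the oxygen at C9, along the path C9-C5 changes before C9-O3. The two bonds to H3 need a statement as well: along the path O1-H3 and O3-H3 change together. Migration versus proton: the blind forecast that O3-H3 would change before C9-C5 along the path does not hold: along the path C9-C5 changes before O3-H3.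

Does a sequence of this kind divide the path? As to its shape, the forecast that the path would run in two stages does not hold: the path has a single stage.

What is left to do near the product end? The bonds to check are those of O3, to C9 and to H3: at 97% of the stretch of the path in which the bonds change the electronic energy at B3LYP-D3(BJ)/def2-SVP in the gas phase is 15.5 kcal/mol above the complex of the two partners, with C7-C5 at 1.52 Å (bond order 0.98), C9-O3 at 1.67 Å (0.86), O1-H3 at 0.98 Å (0.76), C9-C5 at 2.51 Å (0.01), O3-H3 at 1.69 Å (0.11).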